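`CO[C:5]([CH+]/[CH:7]=[CH:1]/[Cl:9])=[CH2:6]`

Which bonds change when this cation closes its ring, and what becomes of its barrier between two kinds of calculation?

Start with the bonds that have to be made and broken, between C6, C1, C5 and C7 in this reaction: `CO[C:5]([CH+]/[CH:7]=[CH:1]/[Cl:9])=[CH2:6]>>CO[C+:5]1C=[CH:7][C@@H:1]([Cl:9])[CH2:6]1`. As drawn, from left to right, this step is a 4 pi electrocyclic ring closure of a pentadienyl cation. One bond forms, C6-C1, and none breaks outright. C6-C5 drops to a single bond. C7-C1 drops to a single bond as well.

Now look at what the reactant is. It is an open-chain cation with a backbone of five carbons, running C6, C5, an unlabelled carbon, C7, C1. That unlabelled carbon stands between C5 and C7, carries one hydrogen and bears the formal positive charge as drawn. C6 is a methylene end with two hydrogens, double-bonded to C5. C5 carries a methoxy group through its oxygen and has no hydrogen. At the other end of the chain, C7 and C1 share a double bond, and each of them carries one hydrogen. C1 also carries the chlorine Cl9. The two ends of the backbone, C6 and C1, are the atoms that join.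

The product is a five-membered carbon ring closed by C6-C1. The ring holds a new double bond between C7 and the formerly cationic carbon, and the formal positive charge now stands on C5, beside its methoxy group. C1 is a stereocentre, drawn with one definite configuration.

Geometries from B3LYP-D3(BJ)/def2-SVP; on them electronic energies in the gas phase, barriers from the reactant at its lowest located minimum. This step's barrier is 13.1 kcal/mol at B3LYP/def2-SVP and 11.3 kcal/mol at B3LYP-D3(BJ)/def2-SVP: it moves by -1.8 kcal/mol. Of its class 188 steps are computed alike: for them that move has a median of -1.3 kcal/mol, and eight of ten lie between -2.4 kcal/mol and -0.2 kcal/mol: this step lies inside that span. Add the class's median to a barrier at B3LYP/def2-SVP: in eight of ten or more of these steps the sum lay within 1.1 kcal/mol of the barrier at B3LYP-D3(BJ)/def2-SVP; on a next step of the class allow for as much. For this step too the sum came within the allowance: 11.8 kcal/mol, 0.5 kcal/mol from its barrier at B3LYP-D3(BJ)/def2-SVP; with nothing added the two barriers lie 1.8 kcal/mol apart; this step is one of the 188 steps counted.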